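Let us put the reactant on the board, `[H]/N=[C:3](/N)[CH2:4]/[C:6](N)=[N:9]/C`, and read it as drawn. C4 is a methylene carbon that sits between two carbons. On one side is C3, which carries an amino group and an imino nitrogen with its hydrogen. On the other side is C6, which carries an amino group of its own and is doubly bonded to N9, and N9 bears a methyl group. In the product, `[H]/N=[C:3](/N)[N:9](C)[C:6](N)=[CH2:4]`, C3 has left the methylene carbon and is attached to N9. So C3-N9 forms and C4-C3 breaks. As drawn, C4-C6 rises to a double bond and C6-N9 drops to a single bond. C3 ends up with three nitrogens around it, and C4 ends up as a terminal methylene. The reacting atoms C3, C4, C6 and N9 close a ring of four atoms at the transition state.

What would one say from the structures alone? The forecaster pictured C3 sliding across the three-atom unit from C4 over C6 to N9. The forecaster reasoned that the migrating carbon must be partly bonded to both ends at once, so the shift should be costly. It thought that the nitrogen lone pairs on C3 and the amino group on C6 would ease the cost somewhat, and it expected a high barrier all the same. The forecaster argued that the bond to carbon is weaker and more polarizable than the one to be made to nitrogen, so C4-C3 should stretch before C3-N9 closes. The forecaster judged the exchange of functional groups to be roughly thermoneutral, so the transition state should be central. It expected one continuous stage with no intermediate.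

Now we walk the path, and two conventions come with us. For the energies, unless something else is named, an energy here is an electronic energy at B3LYP-D3(BJ)/def2-SVP in the gas phase, and a barrier is counted from the minimum at the reactant end of the path. For the bonds, by bond order is meant the Wiberg bond order in the IAO basis, by charge the IAO charge.

We look at the two bonds to C3 at the opening of the stretch: 1% into the stretch of the path in which the bonds change, the electronic energy at B3LYP-D3(BJ)/def2-SVP in the gas phase stands at 36.5 kcal/mol above the minimum at the reactant end of the path; C3-N9 is 2.14 Å long (bond order 0.09), C4-C3 is 1.57 Å long (0.94).

Next we ask where the top of the path lies. Here, the transition state comes at 47% of the stretch of the path in which the bonds change. The height of that top comes out as a 62.3 kcal/mol barrier in electronic energy above the minimum at the reactant end of the path at B3LYP-D3(BJ)/def2-SVP in the gas phase. On the same geometries, the second functional puts it at a 61.8 kcal/mol barrier in electronic energy above the minimum at the reactant end of the path at ωB97M-V/def2-TZVP//B3LYP-D3(BJ)/def2-SVP in the gas phase. As to the height, the blind forecast of 40.0 kcal/mol for the barrier in electronic energy above the minimum at the reactant end of the path at B3LYP-D3(BJ)/def2-SVP in the gas phase was 22.3 kcal/mol too low.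

How do the two bonds to C3 stand just beyond the top? We look at the same pair of distances again: 50% into the stretch of the path in which the bonds change, the electronic energy at B3LYP-D3(BJ)/def2-SVP in the gas phase stands at 62.1 kcal/mol above the minimum at the reactant end of the path; C3-N9 is 1.57 Å long (bond order 0.75), C4-C3 is 1.98 Å long (0.49).

Which of the two moves first? C3-N9 is half changed at 35% of the stretch of the path in which the bonds change, and C4-C3 is half changed at 50% of that stretch. Turning to the sequence: the blind forecast that C4-C3 would change before C3-N9 along the path does not hold: along the path C3-N9 changes before C4-C3.

That leaves the place of the saddle point and the shape of the path. The forecast that the transition state would be central holds: judged by how far the bond changes have come, the transition state is central. On the number of stages, the forecast that the path would run in one stage holds: along the path the bonds change in one stage.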